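`Br[c:6]1[cH:4][cH:9]o[cH:3]1.C/[CH:1]=[CH:5]/[N+](=O)[O-]`

I begin with what the drawings show. The ring partner is `Br[c:6]1[cH:4][cH:9]o[cH:3]1`. Bromine sits on C6, and C3 and C9 are the two ring carbons joined to the oxygen. The alkene carries a methyl group on C1 and the varied group on C5. One alkene is `C/[CH:1]=[CH:5]/[N+](=O)[O-]`, the nitro member. The other is `C/[CH:1]=[CH:5]/C#N`, the cyano member. That is the one change, and it sits directly on a reacting atom: C5 gains a bond. Both members carry the bromine and the methyl group, and I set those two aside.

Now the bonds as drawn. Two bonds form: C9-C5 and C3-C1. C5-C1 drops to a single bond, as do C3-C6 and C4-C9. C4-C6 rises to a double bond. The oxygen ends up as a bridge between C3 and C9. At the transition state the reacting atoms form a ring of six atoms, exo in both members.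

What should the change do to the barrier? The forecaster reasoned that the nitro group was the stronger acceptor. It expected the nitro group to withdraw by induction and by conjugation. It expected a stronger polarization of the double bond than the linear cyano group would give. The forecaster expected a smaller gap between the filled orbital of the ring partner and the empty orbital of the alkene for the nitro member. The forecaster concluded that the nitro member would have the lower barrier. The forecaster guessed a size for that difference as well.

Energies are given in electronic energy at ωB97M-V/def2-TZVP//B3LYP-D3(BJ)/def2-SVP in the gas phase, unless something else is named, and a barrier is counted from the separated molecules. The blind forecast that the nitro member would have the lower barrier holds: the barrier in electronic energy above the separated molecules at ωB97M-V/def2-TZVP//B3LYP-D3(BJ)/def2-SVP in the gas phase for the cyano member, 21.1 kcal/mol, is higher than that for the nitro member, 19.1 kcal/mol. On the size of the difference, the blind forecast of 4.0 kcal/mol for the gap by which the nitro member would lie below the other, both barriers taken in electronic energy above the separated molecules at ωB97M-V/def2-TZVP//B3LYP-D3(BJ)/def2-SVP in the gas phase, came out 2.0 kcal/mol too large, which counts as a hit. For the step as computed, the barrier in electronic energy above the separated molecules at ωB97M-V/def2-TZVP//B3LYP-D3(BJ)/def2-SVP in the gas phase of the cyano member lies 2.0 kcal/mol above that of the nitro member.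

I turn to the two transition states. By bond order is meant the Wiberg bond order in the IAO basis, at B3LYP-D3(BJ)/def2-SVP. The varied group stands on C5. The bond to ask about is C9-C5, and beside it stands C3-C1. The two members are about the same in the C9-C5 distance, the C3-C1 distance, the share of its change in bond order that C9-C5 has made and the share of its change in bond order that C3-C1 has made, all at the transition state.

I take the nitro member first. C3-C1 at the transition state of the nitro member, 1.99 Å, is shorter than C9-C5, 2.26 Å, and at the transition state of the nitro member, C9-C5 is less advanced than C3-C1. Now the cyano member. C9-C5 at the transition state of the cyano member, 2.29 Å, is longer than C3-C1, 1.98 Å, and at the transition state of the cyano member, C9-C5 is less advanced than C3-C1. Where on the path do these saddle points stand? The transition state is central in both members.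

Where does the step end? The reaction energy in electronic energy between the separate, relaxed molecules of the two sides at ωB97M-V/def2-TZVP//B3LYP-D3(BJ)/def2-SVP in the gas phase for the cyano member, -14.1 kcal/mol, is higher than that for the nitro member, -16.2 kcal/mol.

One check on the barriers remains. The barrier in electronic energy above the separated molecules at B3LYP-D3(BJ)/def2-SVP in the gas phase for the nitro member, 15.3 kcal/mol, is lower than that for the cyano member, 17.5 kcal/mol.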